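A quinoline forms the centre of this molecule. Its benzene ring is joined by a single bond to a pyridine ring that carries a methoxy group and a sulfonamide nitrogen, and that nitrogen leads through sulfur to a difluorophenyl ring. The other ring of the quinoline carries a methoxy group and, on the neighbouring carbon, an amide nitrogen whose carbonyl group ends in a cyclohexane ring: `Fc1ccc(S(=O)(Nc2cc(-c3ccc4n[cH:7][c:1](c(OC)c4c3)[NH:6][C:3](=[O:2])[CH:4]3CCCCC3)cnc2OC)=O)c(F)c1`.

No bond forms or breaks: this is a rotation around the carbon-nitrogen bond in an N-aryl amide. The moving bond C3-N6 joins the carbonyl carbon, which holds O2 and the cyclohexane carbon C4, to the nitrogen, which holds H6 and the quinoline carbon C1. On the quinoline, C1 stands between C7 and the methoxy-bearing carbon. A neural network potential named OrbMol v2 provided both geometries and energies. The drawing leaves several questions open. Which group lies on the side of O2 at each end of the turn? Which way do the nitrogen substituents pass the carbonyl plane? Does the nitrogen keep its three bonds in one plane at the top of the barrier? How does the axis respond, and what does the quinoline do about C1-N6?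

The side of O2 is held by H6 in the starting form and by C1 in the final form. The torsion angle O2-C3-N6-H6 is about -10° in the starting form, 56° at the top of the barrier and about 170° in the final form. The torsion angle O2-C3-N6-C1 runs from about -175° in the starting form to -68° at the top of the barrier and to about 5° in the final form. At the top of the barrier H6 and C1 straddle the carbonyl plane and lean toward O2. The sum of the three bond angles at N6 is 359° in the starting form, about 335° at the top of the barrier and 359° in the final form. C3-N6 runs from 1.38 Å through 1.47 Å at the top of the barrier to 1.38 Å. C3-O2 is 1.22 Å in the starting form, 1.20 Å at the top of the barrier and 1.21 Å in the final form. C3-C4 is 1.50 Å at the top of the barrier, against 1.52 Å in the starting form and 1.52 Å in the final form. At the top of the barrier the twist about C1-N6 (zero when flat) comes to about 35°; it is about 65° in the starting form and about 60° in the final form. A turn about C1-N6 comes with the motion.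

The potential imitates ωB97M-V with def2-TZVPD. The energies complete the walk along this path. Numbers mean gas-phase electronic energy, counted from the starting minimum. The rotation passes over an 11.6 kcal/mol barrier. The barrier belongs to a single starting conformer. The end lies at 0.4 kcal/mol against the start, which counts as level. Just one of the two ways over the top was computed.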